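I start with what is drawn. The dipole `[CH2:4]=[NH+:3][CH2-:7]` is three heavy atoms long. N3 stands in the middle and carries one hydrogen and the plus charge. C4 is a methylene end, double-bonded to N3. C7 is the other methylene end, singly bonded to N3, and it carries the minus charge. Neither end has a substituent. Hydrogen is all that sits on this dipole.

Now the partner. The alkene `C/[CH:6]=[CH:9]/C1CCC1` has one group on each of its two carbons. C6 carries a methyl group. C9 carries a cyclobutyl ring, four carbons closed on themselves. The double bond is trans as drawn.

I write the whole change down: `[CH2:4]=[NH+:3][CH2-:7].C/[CH:6]=[CH:9]/C1CCC1>>C[C@@H:6]1[CH2:4][NH:3][CH2:7][C@H:9]1C1CCC1`. I read two new bonds off it. C4-C6 forms. C7-C9 forms. C4 meets the carbon with the methyl group, and C7 meets the carbon with the cyclobutyl ring. C6-C9 drops to a single bond. C4-N3 drops to a single bond. The product `C[C@@H:6]1[CH2:4][NH:3][CH2:7][C@H:9]1C1CCC1` is a five-membered ring with one nitrogen in it. N3 keeps its hydrogen, and the two charges of the dipole are gone as drawn. C6 and C9 are neighbours in that ring, and both are stereocentres. The cyclobutyl ring takes no part, since none of its bonds change as drawn.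

Where is the fork, then? It lies in no bond. Both paths make C4-C6 and C7-C9, and both lead to the one drawn product. They differ by name: one is the endo path, the other the exo path. The reference group for that name is the methyl group on C6. On each path the reacting atoms form a ring of five atoms at the transition state.

What should separate the two? The forecaster reasoned that the dipole has no pi system at its ends to reach the groups on the alkene. It reasoned that room around those groups would be the factor left over. The forecaster judged that the cyclobutyl ring would need considerably more room than the methyl group. The forecaster expected that the exo path would have the lower barrier.

Energies are given in electronic energy at ωB97M-V/def2-TZVP//B3LYP-D3(BJ)/def2-SVP in the gas phase and a barrier is counted from the separated molecules, unless something else is named. On the barriers, the blind forecast that the exo path would have the lower barrier does not hold: the barrier in electronic energy above the separated molecules at ωB97M-V/def2-TZVP//B3LYP-D3(BJ)/def2-SVP in the gas phase on the endo path, 1.9 kcal/mol, and that on the exo path, 1.6 kcal/mol, are about the same.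

I want the gap on its own now. The barrier in electronic energy above the separated molecules at ωB97M-V/def2-TZVP//B3LYP-D3(BJ)/def2-SVP in the gas phase of the exo path and that of the endo path lie 0.3 kcal/mol apart, which counts as about the same. I commit to that reading and move on. The exo path and the endo path lie too close to name a winner.

Next I go to the saddle points themselves. I need one definition for that: by bond order is meant the Wiberg bond order in the IAO basis, by charge the IAO charge, at B3LYP-D3(BJ)/def2-SVP. Where on the path does each saddle point stand? The transition state is early in both paths.

I take the endo structure and look at the two bonds that form. C4-C6 and C7-C9 are about equally far along at the endo transition state. I do the same for the exo structure. At the exo transition state, C7-C9 and C4-C6 are about equally far along.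

Then I set the two saddle points side by side, with the bond progress and the charges on the four reacting carbons in view. The two paths are about the same in the mean share of their change in bond order that the two forming bonds have made, the charge on C4, the charge on C7, the charge on C6, the charge on C9 and the synchronicity, all at the transition state.

I turn to the other end of each path, the drawn product. The reaction energy in electronic energy between the separate, relaxed molecules of the two sides at ωB97M-V/def2-TZVP//B3LYP-D3(BJ)/def2-SVP in the gas phase on the endo path, -72.2 kcal/mol, and that on the exo path, -72.2 kcal/mol, are about the same.

I close with the two barriers once again, from the geometry calculation. The barrier in electronic energy above the separated molecules at B3LYP-D3(BJ)/def2-SVP in the gas phase on the endo path, -0.4 kcal/mol, and that on the exo path, -0.7 kcal/mol, are about the same.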